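Notes to self on a pair that differs in one group. Start with the methyl member, `C[C:3](=[O:2])/[C:4](N)=[C:7](/C)O`. C3 is a carbonyl carbon, double-bonded to O2, and it carries a methyl group. C4 sits next to it and bears the amino group. C7 is double-bonded to C4 and holds a methyl group and a hydroxyl group. The hydrogen member, `C/[C:7](O)=[C:4](\N)[CH:3]=[O:2]`, has the same skeleton with a hydrogen on C3 where the methyl group was. The varied group therefore sits directly on a reacting atom.

What has to happen, as drawn: C7-C3 forms and C4-O2 forms, and the four reacting atoms make a ring of four at the transition state. The product of the methyl member is `CC1(O)C2(C)OC12N`, two three-membered rings sharing an edge; that of the hydrogen member is `CC1(O)C2OC21N`.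

From the structures alone, the forecaster reasoned that the methyl group should feed electron density into the carbonyl group. It reasoned that C3 would then accept the incoming C7 less willingly. The forecaster also argued that a methyl group on C3 would have to squeeze past the groups on C7 and C4 as C3 becomes tetrahedral, while a hydrogen should cost less there. Any help from the methyl group toward positive character on C3 was expected to be small.

Conventions before any number: energies are given in electronic energy at ωB97M-V/def2-TZVP//B3LYP-D3(BJ)/def2-SVP in the gas phase, unless something else is named, and a barrier is counted from the minimum at the reactant end of the path. For the two barriers, the calculation finds that the barrier in electronic energy above the minimum at the reactant end of the path at ωB97M-V/def2-TZVP//B3LYP-D3(BJ)/def2-SVP in the gas phase of the methyl member and that of the hydrogen member lie 0.8 kcal/mol apart, which counts as about the same. On the forecast: the blind forecast that the hydrogen member would have the lower barrier does not hold: the barrier in electronic energy above the minimum at the reactant end of the path at ωB97M-V/def2-TZVP//B3LYP-D3(BJ)/def2-SVP in the gas phase for the hydrogen member, 78.2 kcal/mol, and that for the methyl member, 79.0 kcal/mol, are about the same.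

Now the transition states; bond orders are Wiberg bond orders in the IAO basis, at B3LYP-D3(BJ)/def2-SVP. The group stands on C3. C7-C3 is the bond to ask about, with C4-O2 beside it. In the calculation, C7-C3 is further along than C4-O2 at the transition state of the methyl member. Likewise, at the transition state of the hydrogen member, C4-O2 is less advanced than C7-C3. Set side by side, the two members are about the same in the C7-C3 distance, the C4-O2 distance, the share of its change in bond order that C7-C3 has made and the share of its change in bond order that C4-O2 has made, all at the transition state. As for the place along the path, the transition state is central in both members. For where the step ends, the calculation finds that the reaction energy in electronic energy between the minima at the two ends of the path at ωB97M-V/def2-TZVP//B3LYP-D3(BJ)/def2-SVP in the gas phase for the hydrogen member, 59.5 kcal/mol, and that for the methyl member, 60.3 kcal/mol, are about the same.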